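Given `C[N-:3][N+:4]#[C:8]C(F)(F)F.CC(=O)N[C:9](C)=[CH2:6]>>CC(=O)N[C@:9]1(C)[C:8](C(F)(F)F)=[N:4][N:3](C)[CH2:6]1`, the forecaster thought of the amide nitrogen pushing electron density onto the methylene carbon C6. The step drawn here, read from left to right, is a 1,3-dipolar cycloaddition of a nitrile imine to an alkene. Partner A is `C[N-:3][N+:4]#[C:8]C(F)(F)F`, which bears N3, N4 and C8, and partner B is `[CH2:6]=[C:9](C)NC(C)=O`, which bears C6 and C9.

In the drawing, C8 carries the trifluoromethyl group and N3 carries a methyl. C9 carries the amide nitrogen and a methyl, and C6 is a bare methylene end. Two bonds form, C8-C9 and N3-C6, and they close a five-membered ring made of C6, C9, C8, N4 and N3. C9-C6 drops to a single bond, C8-N4 drops from a triple to a double bond, and C9 becomes a ring carbon with no hydrogen on it.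

From these structures the forecaster reasoned that C6 should be the nucleophilic end of the alkene. It thought that the trifluoromethyl group would withdraw strongly from C8 and make partner A a good acceptor. The forecaster judged N3 to be a terminus open to approach. It expected N3-C6 to run ahead, because that bond would pair the most electron-rich carbon with an accessible terminus. C8-C9 should trail, because it would have to bring a carbon bearing the trifluoromethyl group against a carbon already carrying a methyl and an amide group. At the transition state N3-C6 should therefore be considerably shorter and C8-C9 clearly longer.

The forecaster thought partner A a reactive dipole and the match between the partners a good one. It reasoned that this sense of addition would still set the dipole carbon on the substituted alkene carbon. It expected the cost of joining two molecules to add to the barrier. The forecaster pictured one bond partly made and the other only weakly engaged. It pictured the ring as still unlike its final shape. It concluded that the transition state should be central.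

Now to the calculation. Unless something else is named, an energy here is a free energy (low modes after Grimme, 1 M) at ωB97X-D/def2-TZVP on geometries from B3LYP-D3(BJ)/def2-SVP in the gas phase and a barrier is counted from the complex of the two partners. The path has a single stage, and its transition state has a single imaginary frequency of 363i cm-1. Passage over that saddle point takes a 19.1 kcal/mol barrier in free energy (low modes after Grimme, 1 M) above the complex of the two partners at ωB97X-D/def2-TZVP//B3LYP-D3(BJ)/def2-SVP in the gas phase. The blind forecast of 17.0 kcal/mol for the barrier in free energy (low modes after Grimme, 1 M) above the complex of the two partners at ωB97X-D/def2-TZVP//B3LYP-D3(BJ)/def2-SVP in the gas phase came out 2.1 kcal/mol too low. Beyond the saddle point comes a reaction energy that comes to -53.1 kcal/mol in free energy (low modes after Grimme, 1 M) between the minima at the two ends of the path at ωB97X-D/def2-TZVP//B3LYP-D3(BJ)/def2-SVP in the gas phase.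

Two questions stand open at this point: how long the forming bonds are at the saddle point, and how far each has come. On the carbon side the optimised structure has C8-C9 measuring 2.35 Å at the transition state. The forecast of 2.45 Å for C8-C9 came out 0.10 Å too long, which counts as a hit. The nitrogen end of the new ring shows N3-C6 measuring 2.34 Å. The forecast of 2.15 Å for N3-C6 came out 0.19 Å too short. In the finished ring the same two bonds come to C8-C9 measuring 1.53 Å at the product end of the path and N3-C6 measuring 1.47 Å.

How do the frontier orbitals of the two molecules stand? The calculation places the HOMO of partner B at -6.1 eV at B3LYP-D3(BJ)/def2-SVP and the LUMO of partner A at -1.4 eV at B3LYP-D3(BJ)/def2-SVP. The gap from the HOMO of partner A to the LUMO of partner B at B3LYP-D3(BJ)/def2-SVP, 6.9 eV, is larger than the gap from the HOMO of partner B to the LUMO of partner A at B3LYP-D3(BJ)/def2-SVP, 4.7 eV. For the charges and bonds that come next, by bond order is meant the Wiberg bond order in the IAO basis, by charge the IAO charge, at B3LYP-D3(BJ)/def2-SVP. Partner B has given up 0.03 e of charge at the transition state, and partner A has taken up 0.03 e of charge at the transition state.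

Within the two partners the saddle point has C8-N4 with a bond order of 1.98 at the transition state, C9-C6 with a bond order of 1.58 and N3-N4 with a bond order of 1.53. As for the new bonds, the bond order of C8-C9 at the transition state, 0.24, and that of N3-C6, 0.25, are about the same. The motion over the saddle point divides between them: C8-C9 makes up 48% of the stretching of the two forming bonds in the imaginary mode, and N3-C6 makes up 52% of the stretching of the two forming bonds in the imaginary mode. Along the path N3-C6 and C8-C9 change together. The two forming bonds have made 25% of their change in bond order on average at the transition state, and N3-C6 and C8-C9 are about equally far along at the transition state. On the position of the saddle point along the path, the blind forecast that the transition state would be central does not hold: the transition state is early.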